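`C[C:8]([CH:3]=[CH2:1])=[CH2:4].O=C1C[C:7](=[CH2:9])C(=O)O1`

Question: what does exchanging the methyl group on C8 of the diene for a methoxy group do to the ring-forming step with `[CH2:9]=[C:7]1CC(=O)OC1=O`?

The single change is the group on C8: the methyl member starts from `[CH2:1]=[CH:3][C:8](=[CH2:4])C`, the methoxy member from `[CH2:1]=[CH:3][C:8](=[CH2:4])OC`, and the partner stays as it is. C1 and C4 are the two ends of the diene; C9 is the methylene end of the partner, and C7 is the ring atom that bears it. C1-C9 and C4-C7 form, and a ring of six atoms closes. C8 itself forms no new bond. It stands next to C4, and C3-C8 rises to a double bond, while C1-C3, C8-C4 and C9-C7 each drop to a single bond. In the drawn product the group stays on C8, at one end of the double bond to C3.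

Three things are open. What happens to the barrier? Which of the two new bonds has come further at each transition state? What charge sits on C4, the neighbour of C8?

What follows is electronic energy at ωB97M-V/def2-TZVP on geometries from B3LYP-D3(BJ)/def2-SVP in the gas phase wherever nothing else is named, with each barrier counted from the separated molecules. In the calculation, going from the methyl member to the methoxy member raises the barrier in electronic energy above the separated molecules at ωB97M-V/def2-TZVP//B3LYP-D3(BJ)/def2-SVP in the gas phase by 1.2 kcal/mol, from 16.2 kcal/mol to 17.4 kcal/mol. For the same pair, the barrier in electronic energy above the separated molecules at B3LYP-D3(BJ)/def2-SVP in the gas phase for the methyl member, 8.5 kcal/mol, and that for the methoxy member, 9.5 kcal/mol, are about the same.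

Now the two transition states. The charges are IAO charges and the bond orders are of Wiberg's kind, in the IAO basis, at B3LYP-D3(BJ)/def2-SVP. As for the place on the path, the transition state is early in both members. The change sits beside C4. The bond to ask about next is C4-C7, then C1-C9. At the transition state of the methyl member, C1-C9 is further along than C4-C7, and at the transition state of the methoxy member, C1-C9 is further along than C4-C7. Set side by side, the two members are about the same in the share of its change in bond order that C1-C9 has made, the share of its change in bond order that C4-C7 has made, the charge on C1, the charge on C9 and the charge on C7, all at the transition state.

Where does the step end? For the two products, the reaction energy in electronic energy between the separate, relaxed molecules of the two sides at ωB97M-V/def2-TZVP//B3LYP-D3(BJ)/def2-SVP in the gas phase for the methyl member, -48.5 kcal/mol, and that for the methoxy member, -48.1 kcal/mol, are about the same.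

One atom remains, C4, the neighbour of the changed position. On that atom, the charge on C4 at the transition state of the methyl member, -0.26 e, is more positive than that at the transition state of the methoxy member, -0.34 e.

Does the charge on C4 go along with the barrier here?

In this pair the lower barrier in electronic energy above the separated molecules at ωB97M-V/def2-TZVP//B3LYP-D3(BJ)/def2-SVP in the gas phase goes with the less negative charge on C4 at the transition state.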